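The forecaster thought of a dipole at the first sight of the structures, a three-atom unit facing a two-atom alkyne. The step in question is `Clc1cccc(/[CH:9]=[S+:1]/[O-:7])c1.C[C:6]#[C:2]CO>>C[C:6]1=[C:2](CO)[C@@H:9](c2cccc(Cl)c2)[S:1][O:7]1`. The step drawn here, read from left to right, is a 1,3-dipolar cycloaddition of a sulfine (a thiocarbonyl oxide) to an alkyne. Partner A is `[O-:7]/[S+:1]=[CH:9]/c1cccc(Cl)c1`, which bears S1, O7 and C9, and partner B is `C[C:6]#[C:2]CO`, which bears C2 and C6.

On the left, S1 carries a formal positive charge and O7 a formal negative one. S1 is double-bonded to C9, which also bears a hydrogen and the chlorophenyl ring. In the alkyne, C6 carries the methyl group and C2 the hydroxymethyl group. On the right the formal charges are gone. Two bonds form, C9-C2 and O7-C6, and a five-membered ring closes through C9, S1, O7, C6 and C2. C9-S1 drops to a single bond, C2-C6 drops to a double bond, and C9 becomes a stereocentre. The hydroxyl group stays as drawn on both sides.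

The forecaster reasoned from these structures toward three things: a barrier, two lengths and the look of the transition state. The forecaster reasoned that the alkyne was unactivated and that conjugation with the chlorophenyl ring stabilized the dipole. The barrier should then sit above that of a strongly polarized alkyne partner and stay within reach of a thermal reaction. For the lengths, the forecaster argued that the carbon terminus of the dipole overlapped better with the alkyne than the oxygen did. A longer carbon-oxygen distance at the transition state should go with that. It reasoned that sulfines were fairly reactive dipoles and that closing the ring would be strongly exothermic. The forming bonds should still be quite long at the transition state. The forecaster concluded that the transition state would be central.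

The calculated saddle point comes next. The optimised structure has a single imaginary frequency of 384i cm-1, and along the path the bonds change in one stage. The ring of the product holds C9-C2 measuring 1.52 Å at the product end of the path, and the saddle point has C9-C2 measuring 2.21 Å at the transition state. The forecast of 2.22 Å for C9-C2 was 0.01 Å too long, which counts as a hit. The oxygen end of the dipole comes next: the product has O7-C6 measuring 1.36 Å at the product end of the path, and the saddle point has O7-C6 measuring 2.18 Å at the transition state. The forecast of 2.45 Å for O7-C6 was 0.27 Å too long.

Lengths are one measure of progress, and electron sharing is another. By bond order is meant the Wiberg bond order in the IAO basis, by charge the IAO charge, at B3LYP-D3(BJ)/def2-SVP. The saddle point has a bond order of 0.33 for C9-C2 at the transition state and a bond order of 0.27 for O7-C6. C9-C2 stands at 34% of its change in bond order, and O7-C6 stands at 26% of its change in bond order. The two forming bonds have made 30% of their change in bond order on average. The blind forecast that the transition state would be central does not hold: this is an early transition state.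

Within partner A the saddle point has a bond order of 1.28 for C9-S1 at the transition state and a bond order of 1.15 for O7-S1. Within partner B it has a bond order of 2.40 for C2-C6. Some charge has also shifted between the two molecules by this point. Partner B has given up 0.08 e of charge at the transition state, and partner A has taken up 0.08 e of charge at the transition state. Among the frontier orbitals, the gap from the HOMO of partner B to the LUMO of partner A at B3LYP-D3(BJ)/def2-SVP, 4.1 eV, is smaller than the gap from the HOMO of partner A to the LUMO of partner B at B3LYP-D3(BJ)/def2-SVP, 7.1 eV.

The energies remain. What follows is electronic energy at ωB97M-V/def2-TZVP on geometries from B3LYP-D3(BJ)/def2-SVP in the gas phase wherever nothing else is named, with each barrier counted from the complex of the two partners. Each partner pays for reaching the saddle-point geometry. The electronic distortion energy of partner A at B3LYP-D3(BJ)/def2-SVP in the gas phase, 10.5 kcal/mol, and that of partner B, 10.9 kcal/mol, are about the same. Set against that cost is an electronic interaction energy of -13.1 kcal/mol between the two distorted partners at the transition state at B3LYP-D3(BJ)/def2-SVP in the gas phase. The 10.5 kcal/mol of electronic energy to distort partner A, the 10.9 kcal/mol of electronic energy to distort partner B and the electronic interaction energy of -13.1 kcal/mol between them add up to the barrier of 8.3 kcal/mol in electronic energy above the separated molecules at B3LYP-D3(BJ)/def2-SVP in the gas phase. Over the full path the calculation has a -48.6 kcal/mol reaction energy in electronic energy between the minima at the two ends of the path at ωB97M-V/def2-TZVP//B3LYP-D3(BJ)/def2-SVP in the gas phase. For the climb itself the computed profile arrives at a barrier in electronic energy above the complex of the two partners at ωB97M-V/def2-TZVP//B3LYP-D3(BJ)/def2-SVP in the gas phase that comes to 23.9 kcal/mol. The blind forecast of 21.0 kcal/mol for the barrier in electronic energy above the complex of the two partners at ωB97M-V/def2-TZVP//B3LYP-D3(BJ)/def2-SVP in the gas phase was 2.9 kcal/mol too low.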